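`C[c:7]1[n:3][cH:9][cH:11][n:2][n:10]1.CNC(=O)[CH:4]=[CH2:5]`

Two bonds have to be made, C7-C5 and C11-C4, and as drawn none has to be broken. What do these labels stand for? In `C[c:7]1[n:3][cH:9][cH:11][n:2][n:10]1`, C7 is the ring carbon that carries the methyl group, between N3 and N10, and C11 is the ring carbon between C9 and N2. Counted round the ring, C7 and C11 are separated by two atoms on either side: N3 and C9 on one, N10 and N2 on the other. The partner is `[CH2:5]=[CH:4]C(=O)NC`, where C5 is the methylene end and C4 carries the amide group.

The new bonds are only part of the bookkeeping. C5-C4 drops to a single bond. N10-N2 rises to a double bond, and N3-C9 rises to a double bond as well. C7-N10, N2-C11, C7-N3 and C9-C11 each drop to a single bond. In `CNC(=O)[C@@H:4]1[CH2:5][C@@:7]2(C)[N:3]=[CH:9][C@@H:11]1[N:2]=[N:10]2`, C7 is bonded to its methyl group, N3, N10 and C5, while C11 is bonded to C9, N2 and C4. C5 and C4 have become a two-carbon bridge between them.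

A drawing gives the atoms and the bonds, and that is all it gives. Three things remain to be known. How high is the barrier on the way to the product? Where along the path does the transition state lie? And do C7-C5 and C11-C4 change together or one after the other?

A number is worth nothing until its terms are fixed. The level is B3LYP-D3(BJ)/def2-SVP in the gas phase and the energies are given in electronic energy, unless something else is named; a barrier is counted from the complex of the two partners. For the bonds, the bond orders are of Wiberg's kind, in the IAO basis.

The reactant end of the stretch is the place to begin, with two distances to watch, C7 to C5 and C11 to C4. At 4% of the stretch of the path in which the bonds change the electronic energy at B3LYP-D3(BJ)/def2-SVP in the gas phase is 8.9 kcal/mol above the complex of the two partners, with C7-C5 at 2.58 Å (bond order 0.06), C11-C4 at 2.65 Å (0.05).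

The next thing to ask for is the top of the path: how high is it, and where does it stand? The saddle point carries a 21.9 kcal/mol barrier in electronic energy above the complex of the two partners at B3LYP-D3(BJ)/def2-SVP in the gas phase, and beside it stands a 23.4 kcal/mol barrier in electronic energy above the complex of the two partners at ωB97M-V/def2-TZVP//B3LYP-D3(BJ)/def2-SVP in the gas phase. As for its place, the transition state comes at 55% of the stretch of the path in which the bonds change. Judged by how far the bond changes have come, the transition state is central.

Which of the two new bonds has come further at that point? At the transition state, C7-C5 and C11-C4 are about equally far along. One structure speaks for one place on the path, though. Each bond has to be followed on its own. C7-C5 reaches half of its change at 58% of the stretch of the path in which the bonds change, and C11-C4 reaches half of its change at 60% of that stretch.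

On the product side of the top, the same two distances deserve a second look. At 76% of the stretch of the path in which the bonds change the electronic energy at B3LYP-D3(BJ)/def2-SVP in the gas phase is 14.6 kcal/mol above the complex of the two partners, with C7-C5 at 1.86 Å (bond order 0.71), C11-C4 at 1.93 Å (0.67).

What remains is the question of sequence over the whole stretch, and of how many stages the path has. The path runs in one stage, and along the path C7-C5 and C11-C4 change together.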